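`[N-:6]=[N+:8]=[O:9].CCOC(=O)C[C:7]#[CH:2]`

Student: Can you walk me along this reaction, from the two starting molecules to the ring it makes?

Tutor: Gladly. Start with the ring of five reacting atoms at the transition state: N6, N8 and O9 on one molecule, C2 and C7 on the other. Here is the reaction as drawn: `[N-:6]=[N+:8]=[O:9].CCOC(=O)C[C:7]#[CH:2]>>CCOC(=O)C[c:7]1[n:6][n:8][o:9][cH:2]1`. 

As drawn, from left to right, this step is a 1,3-dipolar cycloaddition of nitrous oxide to an alkyne.

Read the left side slowly. Nitrous oxide is a chain of three atoms, N6 joined to N8 and N8 joined to O9, with a negative formal charge on N6 and a positive one on N8. The alkyne has a triple bond between C2 and C7. C2 is the terminal carbon and carries a hydrogen. C7 carries a methylene group, and that methylene is joined to the ester group. Now read the right side. O9 is bonded to C2 and N6 is bonded to C7, so two new bonds form, O9-C2 and N6-C7. Each new bond links an end of the chain to an end of the former triple bond. The chain N6, N8, O9 stays in one piece, C2 stays joined to C7, and a ring of five atoms closes. The side chain with the ester group stays on C7.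

Now for the path itself. The path has a single stage. Here the level is B3LYP-D3(BJ)/def2-SVP in the gas phase, energies are told in electronic energy and a barrier is measured from the complex of the two partners, save where something else is named. Keep your eye on O9-C2 and N6-C7; the bond orders are of Wiberg's kind, in the IAO basis.

Take the atom pairs O9 with C2 and N6 with C7: once 4% of the stretch of the path in which the bonds change lies behind, the electronic energy at B3LYP-D3(BJ)/def2-SVP in the gas phase has come to 18.7 kcal/mol above the complex of the two partners; O9-C2 measures 2.38 Å (bond order 0.08), N6-C7 measures 2.38 Å (0.08).

Where does the transition state lie? The transition state lies at 33% of the stretch of the path in which the bonds change. How far have the bond changes come there? Judged by how far the bond changes have come at the transition state, 27% on average (under 40% early, over 60% late), the transition state is early; the per cent of the stretch says where it lies on the way, which is another measure. How high is the barrier? The calculation gives a barrier of 26.9 kcal/mol in electronic energy above the complex of the two partners at B3LYP-D3(BJ)/def2-SVP in the gas phase. Beside it stands a barrier of 31.1 kcal/mol in electronic energy above the complex of the two partners at ωB97M-V/def2-TZVP//B3LYP-D3(BJ)/def2-SVP in the gas phase.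

Then return to the two new bonds, O9-C2 and N6-C7: once 95% of the stretch of the path in which the bonds change lies behind, the electronic energy at B3LYP-D3(BJ)/def2-SVP in the gas phase has come to 30.2 kcal/mol below the complex of the two partners; O9-C2 measures 1.44 Å (bond order 1.07), N6-C7 measures 1.45 Å (1.15).

The path goes on beyond the point at 95% of that stretch: the energy there is still 11.8 kcal/mol above the minimum at the product end of the path. For the whole step the calculation finds a reaction energy that comes to -42.0 kcal/mol in electronic energy between the minima at the two ends of the path at B3LYP-D3(BJ)/def2-SVP in the gas phase.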